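Two groups frame the reacting atoms in `COC(=O)c1ccc(/[C:2]([CH3:7])=[CH:6]/[CH:9]=[O:1])cc1>>COC(=O)c1ccc([C:2](=[CH2:7])/[CH:6]=[CH:9]\[OH:1])cc1`: C7 is the carbon of a methyl group on C2, and O1 is the oxygen of a formyl group whose carbon is C9. As drawn, from left to right, this step is a [1,5] sigmatropic shift of hydrogen from a methyl group, cis to the carbonyl group, to the oxygen of an enone or enal, giving a dienol. The reactant, `COC(=O)c1ccc(/[C:2]([CH3:7])=[CH:6]/[CH:9]=[O:1])cc1`, is an unsaturated aldehyde. Its reacting chain runs from C7 through C2, C6 and C9 to O1, with one double bond between C2 and C6 and another between C9 and O1. C2 carries no hydrogen: its partners are C7, C6 and a benzene ring, and that ring holds a methyl ester group at the para position. C6 and C9 carry one hydrogen each. C7 carries three, and H7 is one of them. O1 is bonded to C9 alone and carries no hydrogen. The product, `[CH2:7]=[C:2](/[CH:6]=[CH:9]\[OH:1])c1ccc(C(=O)OC)cc1`, is a dienol. H7 passes from C7 to O1: the H7-O1 bond is new, and the H7-C7 bond is gone. C7-C2 rises to a double bond, and C2-C6 drops to a single bond. C6-C9 rises to a double bond, and C9-O1 drops to a single bond. In the product, C7 is a methylene end with two hydrogens, and O1 is the oxygen of a hydroxyl group on C9. The two double bonds of the diene are joined through C2-C6, with the benzene ring on the inner carbon C2. Across the double bond between C6 and C9, C2 and O1 stand cis as drawn. A reaction energy is the difference between the reactant and the product, each at its lowest located minimum; one set of geometries, optimised at B3LYP-D3(BJ)/def2-SVP, serves both levels; the comparison is of electronic energies in the gas phase. The reaction energy of this step is 5.7 kcal/mol at M06-2X/def2-TZVP, 7.5 kcal/mol at ωB97M-V/def2-TZVP: a shift of +1.8 kcal/mol. In this class, with 153 steps counted, the median shift is +1.8 kcal/mol and eight of ten fall between +1.5 kcal/mol and +2.0 kcal/mol; this step, one of those counted, lies inside that span. With a further step of this class in hand, the class's rule gives that step's reaction energy at ωB97M-V/def2-TZVP as the one at M06-2X/def2-TZVP plus 1.8 kcal/mol, give or take 0.3 kcal/mol, that span's farthest reach from its median; it is the shift's spread that the margin measures: how near either level comes to the true value is another matter. Worked on this step, 5.7 kcal/mol plus 1.8 kcal/mol makes 7.5 kcal/mol: the value at ωB97M-V/def2-TZVP, to the tenth.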